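I begin with what the forecaster could see. It had the structures, the bonds that change and the question. It had no number from any calculation. I read the same drawing: `CC(C)N1CC[N:1]([C@H](C2NCCN=2)C1)C(C)C.[Br:3][CH2:7]C=C>>C=C[CH2:7][N@+:1]1(C(C)C)CCN(C(C)C)C[C@H]1C1=NCCN1.[Br-:3]`. In kind, the step is a displacement of halide from an alkyl halide by a tertiary amine. N1 is a ring nitrogen that carries an isopropyl group. Its ring neighbour bears the imidazoline ring. C7 is the methylene carbon of the allyl bromide, and Br3 sits on it. N1-C7 forms. C7-Br3 breaks. Two neutral molecules go in. A cation and a bromide anion come out.

Now I retell the forecast. The forecaster reasoned that separating those charges with nothing around them would cost considerable energy. It thought the allyl pi system would stabilize C7 in the transition state. It thought bromide would be a good leaving group. It expected a penalty at N1, where a quaternary center would be built. It thought the nitrogen-hydrogen group of the imidazoline might help the departing bromide if the geometry allowed it. The forecaster judged these effects against each other to arrive at one figure for the barrier. It expected C7-Br3 to be clearly stretched at the transition state. It expected N1-C7 to stay clearly longer than a finished bond because N1 would resist a closer approach.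

I turn to the calculation. The origin of energies and structures is OrbMol v2 (a neural network potential). The zero is the complex of the two partners, in gas-phase electronic energy, if nothing else is said.

I take the height of the step now. The computed step has a barrier of 32.7 kcal/mol. The blind guess of 21.0 kcal/mol for the barrier lay 11.7 kcal/mol too low. The path was followed from one starting conformer.

I move on to the bonds. Charges and Wiberg bond orders were computed with GFN2-xTB. The saddle point carries a bond order of 0.40 for N1-C7 at the saddle and a bond order of 0.38 for C7-Br3.

Now I look at the distances, and I commit to one bond at a time. C7-Br3 comes up now. The reactant shows a C7-Br3 separation of 1.96 Å at the path's start. The saddle point shows C7-Br3 measuring 2.65 Å at the saddle. The forecast of 2.52 Å for C7-Br3 lay 0.13 Å too short.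

I turn to N1-C7. The product shows N1-C7 at 1.53 Å at the product end of the path. The saddle point shows an N1-C7 length of 1.97 Å at the transition state. The forecast of 2.10 Å for N1-C7 turned out 0.13 Å too long. The potential approximates ωB97M-V/def2-TZVPD.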